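`C=[C:6](C/[CH:4]=[CH:3]\N)[C:8](C)=O`

Four carbons make up the ring in which everything happens here: C3, C4, C6 and C8. In the starting material `C=[C:6](C/[CH:4]=[CH:3]\N)[C:8](C)=O` two sides of that ring can already be traced. C8 is the carbonyl carbon of the acetyl group and is bonded to C6, the substituted carbon of the terminal alkene. C6 is linked to C4 through one methylene group, and C4 is double bonded to C3, the carbon that carries the amino group. The product `C=[C:6]1C[CH:4]1[CH:3](N)[C:8](C)=O` has the acetyl group on C3 and a three-membered ring made of C6, the methylene carbon and C4, with the methylene end of the old alkene still attached to C6 by its double bond.

Reading one structure against the other gives the list of changes. C8-C3 forms, which puts the acetyl group next to the amino group. C6-C4 forms, and that closes the small ring. C8-C6 breaks, which takes the acetyl group off its old carbon. C3-C4 drops to a single bond. In plain terms the acetyl group moves from C6 to C3 while C6 takes hold of C4.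

That leaves some questions for the calculation. How high is the top of the path? Where on the path does the top lie? Does the acetyl group let go of C6 while it is taking hold of C3, or do these two events come one after the other?

Two conventions are needed: the level is B3LYP-D3(BJ)/def2-SVP in the gas phase and the energies are given in electronic energy, unless something else is named; a barrier is counted from the minimum at the reactant end of the path; and by bond order is meant the Wiberg bond order in the IAO basis.

The place to start looking is the acetyl carbon C8 and its distances to C3 and to C6, with the gap across the future small ring beside them. In the computed path, at 27% of the stretch of the path in which the bonds change the electronic energy at B3LYP-D3(BJ)/def2-SVP in the gas phase is 53.0 kcal/mol above the minimum at the reactant end of the path, with C8-C3 at 2.10 Å (bond order 0.19), C6-C4 at 2.02 Å (0.11), C8-C6 at 1.53 Å (0.93).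

What to watch next is the same set of three contacts at the highest point of the path. There the four carbons are all held to one another: at 60% of that stretch the energy is 85.5 kcal/mol, with C8-C3 at 1.67 Å (bond order 0.75), C6-C4 at 1.75 Å (0.48), C8-C6 at 1.70 Å (0.69). As for the location of the saddle point, the transition state lies at 60% of the stretch of the path in which the bonds change.

The height of this point is the barrier of the step. The geometry calculation yields an 85.5 kcal/mol barrier in electronic energy above the minimum at the reactant end of the path at B3LYP-D3(BJ)/def2-SVP in the gas phase. A second energy evaluation on the same geometries returns an 83.9 kcal/mol barrier in electronic energy above the minimum at the reactant end of the path at ωB97M-V/def2-TZVP//B3LYP-D3(BJ)/def2-SVP in the gas phase.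

There remains the question about the acetyl group and its two partners, the old one at C6 and the new one at C3. Each of these bonds has a midpoint of its own on the path. For the new bond, C8-C3 reaches half of its change at 44% of the stretch of the path in which the bonds change. For the old bond, C8-C6 reaches half of its change at 69% of that stretch. On the sequence of the two, the calculation finds that along the path C8-C6 lags behind C8-C3.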